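Two bonds have to be made and one broken in `C1C[C:4](=[O+:1][O-:8])C1.CC(=O)C1([SH:5])CC1>>CC(=O)C1([S:5][C:4]2([O:1][OH:8])CCC2)CC1`: C4-S5 forms, O8-H5 forms, and S5-H5 breaks. The step drawn here, read from left to right, is an addition of the S-H bond of a single thiol molecule across a carbonyl oxide, computed in the gas phase.

The left partner, `[O-:8][O+:1]=[C:4]1CCC1`, is built on a four-membered ring of carbon atoms. One ring atom, C4, is double-bonded to O1. O1 carries a formal positive charge and is bonded to O8, which carries a formal negative charge. The right partner, `CC(=O)C1([SH:5])CC1`, is built on a three-membered ring of carbon atoms, and one ring carbon bears both an acetyl group and the thiol group. The sulfur of that group is S5, and its hydrogen is H5.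

The drawn product, `CC(=O)C1([S:5][C:4]2([O:1][OH:8])CCC2)CC1`, has no formal charges. Both new bonds land on atoms of the left partner: C4 takes S5 and O8 takes H5. C4-O1 drops to a single bond. C4 ends with four single bonds: two to its ring neighbours, one to O1 and one to S5. O1 stands between C4 and O8 in both drawings, and it takes up no new partner. The acetyl group and both rings appear unchanged in the drawing.

Now to the path itself. Unless something else is named, an energy here is an electronic energy at B3LYP-D3(BJ)/def2-SVP in the gas phase and a barrier is counted from the complex of the two partners. By bond order is meant the Wiberg bond order in the IAO basis, by charge the IAO charge. The atoms to look at are C4, S5, O8 and H5. 1% of the way along the stretch of the path in which the bonds change, the electronic energy at B3LYP-D3(BJ)/def2-SVP in the gas phase lies 4.2 kcal/mol above the complex of the two partners; C4-S5 measures 2.97 Å (bond order 0.08), O8-H5 measures 1.77 Å (0.12), S5-H5 measures 1.39 Å (0.85).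

Where does the transition state lie? 24% of the stretch of the path in which the bonds change lies before the transition state.

How high is it? The calculation gives a 5.2 kcal/mol barrier at B3LYP-D3(BJ)/def2-SVP in the gas phase, in electronic energy, above the complex of the two partners. Beside it stands a 6.7 kcal/mol barrier at ωB97M-V/def2-TZVP//B3LYP-D3(BJ)/def2-SVP in the gas phase, in electronic energy, above the complex of the two partners.

How far along are the three bonds at the transition state? At the transition state the three forming and breaking bonds stand, on average, at 21% of their change in bond order; under 40% counts as early and over 60% as late, so it is early; the per cent of the stretch measures something else, the place on the way.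

H5 is the atom that O8-H5 and S5-H5 share. Do these two bonds change together or one after the other? Along the path O8-H5 and S5-H5 change together. At the transition state, O8-H5 and S5-H5 are about equally far along. Along the path the bonds change in one stage.

Back to all three bonds, C4-S5, O8-H5 and S5-H5, and on along the path. 74% of the way along the stretch of the path in which the bonds change, the electronic energy at B3LYP-D3(BJ)/def2-SVP in the gas phase lies 16.0 kcal/mol below the complex of the two partners; C4-S5 measures 2.20 Å (bond order 0.75), O8-H5 measures 1.00 Å (0.75), S5-H5 measures 2.10 Å (0.13).

The point at 74% of that stretch is not the path's end: its energy stands 15.1 kcal/mol above the minimum at the product end of the path. The step carries a -31.1 kcal/mol reaction energy at B3LYP-D3(BJ)/def2-SVP in the gas phase, in electronic energy, between the minima at the two ends of the path.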